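`[H]/N=[C:8](\[C:7](N)=O)[NH:1][C:4](=O)N=C`

Bonds to make and break, by label: C4-C7 on the making side, C7-C8 and N1-C4 on the breaking side, in this reaction: `[H]/N=[C:8](\[C:7](N)=O)[NH:1][C:4](=O)N=C>>C=N[C:4](=O)[C:7](N)=O.N=[C:8]=[NH:1]`. This step is classed by the bonds that change in it: a carbon-carbon bond forms, a carbon-carbon bond breaks, a carbon-nitrogen bond breaks and a carbon-nitrogen single bond becomes a double bond; the other members are steps that start from one molecule, taken from two public data sets and computed anew, that share this pattern. Of a structure only the changing bonds, and which of them have an atom in common, decide on membership; 10 non-hydrogen atoms is the largest member's size.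

Now the drawing, for later me. The reactant is one open-chain molecule with no formal charge on any atom. N1 carries one hydrogen and links C8 to C4. C8 is an imine carbon: it has a double bond to a nitrogen that bears one hydrogen, and its third neighbour is C7. C7 is the carbonyl carbon of a primary amide, with its oxygen and its amino group. C4 is a second carbonyl carbon: besides its oxygen and N1, it holds a nitrogen that has a double bond to a methylene end. Along the chain, C8 and N1 lie between C7 and C4.

In this one step, C4-C7 forms, C7-C8 breaks, N1-C4 breaks and N1-C8 rises to a double bond. At the saddle point the reacting atoms N1, C4, C7 and C8 form a ring of four atoms. Two molecules come out. One has the new bond C4-C7: its two carbonyl carbons are directly joined, C4 bearing C7 in place of N1 and C7 bearing C4 in place of C8. In the other, C8 has a double bond to each of its two nitrogens, and each of these bears one hydrogen.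

The two barriers are taken from the minimum at the reactant end of the path; one level serves throughout, B3LYP-D3(BJ)/def2-SVP in the gas phase, for geometries and harmonic frequencies too; in this class one molecule passes through the saddle point. The zero-point energy is the vibrational energy left at absolute zero; the saddle point's share less the starting point's is added to the electronic barrier. For this step the calculation gives 86.6 kcal/mol in electronic energy and 81.3 kcal/mol with zero-point energy: its correction is -5.3 kcal/mol. 151 of this class's steps give a median correction of -3.2 kcal/mol; their middle four fifths span -4.2 kcal/mol to -2.4 kcal/mol; the step told here lies under that range. Taking 3.2 kcal/mol off the electronic barrier of each of these steps gave the one with zero-point energy to within 1.0 kcal/mol in at least four cases in five: the margin to keep. Checked on this step itself: 83.4 kcal/mol from the rule, 81.3 kcal/mol from the calculation, a distance of 2.1 kcal/mol, outside the margin.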